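`Br[C:4]([CH:7]=[CH2:9])=[CH2:6].CO[C:2]1=[CH:1]CCC1=O`

What does trading a methyl group for a methoxy group on C2 do to this cycloaddition? Let us put the methoxy reaction on the board: `Br[C:4]([CH:7]=[CH2:9])=[CH2:6].CO[C:2]1=[CH:1]CCC1=O>>CO[C@:2]12C(=O)CC[C@H:1]1[CH2:6][C:4](Br)=[CH:7][CH2:9]2`. The diene is `[CH2:9]=[CH:7][C:4](=[CH2:6])Br`, with bromine on C4, and its partner is `CO[C:2]1=[CH:1]CCC1=O`, a ring of five carbons with a ketone carbonyl next to C2. The methyl partner is `CC1=CCCC1=O`, and the diene stays as it is. The one change therefore sits directly on a reacting atom.

Now we read the bonds off the drawing. C9-C2 forms, and C6-C1 forms. In the same step C2-C1 drops to a single bond, C4-C6 and C9-C7 drop to single bonds, and C7-C4 rises to a double bond. The group stands on one end of the ring double bond, and C1 at the other end carries a hydrogen. That leaves us three questions for the board. What happens to the barrier? How far has each new bond come at the transition state? What charge do we find on the atoms of the bond at C2?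

We take the energies now. The level is ωB97M-V/def2-TZVP//B3LYP-D3(BJ)/def2-SVP in the gas phase, the energies are given in electronic energy and a barrier is counted from the separated molecules, unless something else is named. The methyl member has a 21.8 kcal/mol barrier in electronic energy above the separated molecules at ωB97M-V/def2-TZVP//B3LYP-D3(BJ)/def2-SVP in the gas phase for the methyl member. The methoxy member has a 20.8 kcal/mol barrier in electronic energy above the separated molecules at ωB97M-V/def2-TZVP//B3LYP-D3(BJ)/def2-SVP in the gas phase for the methoxy member. Set side by side, the barrier in electronic energy above the separated molecules at ωB97M-V/def2-TZVP//B3LYP-D3(BJ)/def2-SVP in the gas phase of the methoxy member lies 1.1 kcal/mol below that of the methyl member.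

Next we open up the two transition states. By bond order is meant the Wiberg bond order in the IAO basis, by charge the IAO charge, at B3LYP-D3(BJ)/def2-SVP. Our attention goes to C9-C2, the new bond on the carbon that carries the group. How far has it come? The share of its change in bond order that C9-C2 has made at the transition state of the methyl member, 28%, is larger than that at the transition state of the methoxy member, 14%. Then the new bond at the neighbouring carbon, C6-C1: the share of its change in bond order that C6-C1 has made at the transition state of the methyl member, 44%, is smaller than that at the transition state of the methoxy member, 51%. We now read each member on its own. At the transition state of the methyl member, C6-C1 is further along than C9-C2. In the other case, at the transition state of the methoxy member, C6-C1 is further along than C9-C2. As for the position on the path, the transition state is early in both members.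

What charge sits on C2 itself? The charge on C2 at the transition state of the methyl member, -0.03 e, is more negative than that at the transition state of the methoxy member, 0.15 e. Its bonding partner across the new bond is C9. The charge on C9 at the transition state of the methoxy member, -0.29 e, is more negative than that at the transition state of the methyl member, -0.24 e. At the other new bond, the two members are about the same in the charge on C6 and the charge on C1, all at the transition state.

Where does the step end? The reaction energy in electronic energy between the separate, relaxed molecules of the two sides at ωB97M-V/def2-TZVP//B3LYP-D3(BJ)/def2-SVP in the gas phase for the methyl member, -41.4 kcal/mol, and that for the methoxy member, -40.8 kcal/mol, are about the same.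

One comparison of barriers remains for the board. The barrier in electronic energy above the separated molecules at B3LYP-D3(BJ)/def2-SVP in the gas phase for the methyl member, 15.1 kcal/mol, is higher than that for the methoxy member, 11.4 kcal/mol.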